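What do the drawn structures alone tell about this step? In `C=C([N:1]=[CH2:3])/[C:6](C)=[CH:5]\C`, N1 carries the methylene end C3 as an imine and is bonded to a carbon that bears a terminal methylene group. That same carbon is joined to C6. C6 bears a methyl group and is drawn with a double bond to C5, and C5 bears a methyl group and a hydrogen. In `C=C1[N+:1](=[CH2:3])[C@@H:5](C)[C-:6]1C`, N1 is bonded to C5, so a ring of four atoms has closed: N1, C5, C6 and the carbon with the exocyclic methylene group. C5-N1 forms. C6-C5 drops to a single bond. The drawing places a positive formal charge on N1, which keeps its double bond to C3, and a negative formal charge on C6.

A neutral open chain turns into a small ring with separated formal charges. How high is the barrier, and how does the ring stand in energy against the chain? And what has to be fixed before any such number means something? Here energies are given in electronic energy at B3LYP-D3(BJ)/def2-SVP in the gas phase, unless something else is named, and a barrier is counted from the minimum at the reactant end of the path. The saddle point and the minima on both sides were optimised at B3LYP-D3(BJ)/def2-SVP; every other level is a single point on those structures.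

At the geometry's own level the calculation finds a barrier of 57.2 kcal/mol in electronic energy above the minimum at the reactant end of the path at B3LYP-D3(BJ)/def2-SVP in the gas phase. For the ring against the chain it returns a reaction energy in electronic energy between the minima at the two ends of the path at B3LYP-D3(BJ)/def2-SVP in the gas phase that comes to 46.7 kcal/mol.

What part of the barrier belongs to the dispersion term? With that term left out, the computed result is a barrier of 56.6 kcal/mol in electronic energy above the minimum at the reactant end of the path at B3LYP/def2-SVP//B3LYP-D3(BJ)/def2-SVP in the gas phase. Put as a shift, at B3LYP-D3(BJ)/def2-SVP, in electronic energy, the D3(BJ) dispersion term moves the barrier, counted from the minimum at the reactant end of the path, by 0.6 kcal/mol, which counts as about the same. The two ends of the path are then separated by a reaction energy in electronic energy between the minima at the two ends of the path at B3LYP/def2-SVP//B3LYP-D3(BJ)/def2-SVP in the gas phase that comes to 46.0 kcal/mol.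

What does the remaining level make of the same saddle point? The single points yield a barrier of 61.5 kcal/mol in electronic energy above the minimum at the reactant end of the path at ωB97M-V/def2-TZVP//B3LYP-D3(BJ)/def2-SVP in the gas phase. Beside it stands a reaction energy in electronic energy between the minima at the two ends of the path at ωB97M-V/def2-TZVP//B3LYP-D3(BJ)/def2-SVP in the gas phase that comes to 50.6 kcal/mol. Against the geometry's own level, going from B3LYP-D3(BJ)/def2-SVP to ωB97M-V/def2-TZVP//B3LYP-D3(BJ)/def2-SVP, in electronic energy in the gas phase, raises the barrier, counted from the minimum at the reactant end of the path, by 4.3 kcal/mol.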